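`COc1ccccc1[CH2:3][CH2:1][S@@:9](C)=[O:6]>>COc1ccccc1[CH:3]=[CH2:1].C[S:9][OH:6]`

`C[S@@:9](=[O:6])[CH2:1][CH2:3]c1ccco1>>C[S:9][OH:6].c1coc([CH:3]=[CH2:1])c1`

Each of the two reactions drawn here, read from left to right, is a sulfoxide syn elimination.

One thing differs between the two structures: the group on C3. Same labels in both drawings, which is handy for rereading these notes. Each reactant is a sulfoxide: S9 carries a methyl group and the oxygen O6, C1 is the methylene bonded to S9, and C3 is the next carbon along the chain, carrying H3 and the varied group. In the 2-methoxyphenyl member that group is a benzene ring, joined through one ring carbon, with a methoxy group on the neighbouring ring carbon. In the 2-furyl member it is a five-membered ring of four carbons and one oxygen, joined through the ring carbon next to that oxygen.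

In both members H3-O6 forms, H3-C3 breaks, C1-S9 breaks, S9-O6 drops to a single bond, and C3-C1 rises to a double bond. The varied group stands directly on C3, a reacting atom, and its own bond to C3 is drawn alike on both sides. Each reaction gives two products. One is an alkene that carries the varied group on C3 and ends in the methylene C1. The other, common to both, is methanesulfenic acid, with the methyl group on S9 and the former H3 on O6.

No structure is optimised anew in the solvent model: the geometries are the gas-phase ones; the barriers are told in electronic energy, all of them at B3LYP-D3(BJ)/def2-SVP; both members' barriers are counted from the reactant at its lowest located minimum; no lower barrier is named where the two lie within 1.0 kcal/mol.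

The 2-methoxyphenyl member's barrier stands at 25.2 kcal/mol and the 2-furyl member's at 19.3 kcal/mol in the gas phase: the two lie 5.9 kcal/mol apart, and the 2-furyl member has the lower barrier.

The barriers in a conductor-like polarizable continuum model of acetonitrile are 26.9 kcal/mol for the 2-methoxyphenyl member and 22.6 kcal/mol for the 2-furyl member; the gap is 4.3 kcal/mol, and the lower barrier is the 2-furyl member's.

The barriers move by +1.7 kcal/mol for the 2-methoxyphenyl member and by +3.3 kcal/mol for the 2-furyl member between the gas phase and the conductor-like model of acetonitrile; with its sign, as the 2-furyl member's barrier less the 2-methoxyphenyl member's, the gap reads -5.9 kcal/mol and then -4.3 kcal/mol: a move of 1.6 kcal/mol.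

Across 74 counted pairs of 69 reactions in this class, a gap moves by 0.5 kcal/mol in the median where a barrier moves by 1.8 kcal/mol (sizes alone), and by 1.5 kcal/mol or less in eight pairs of ten; of the 59 pairs whose gap is called in the gas phase, the order is kept in the conductor-like model of acetonitrile by 53, turned round by 2 and too close to call for 4; this pair is one of those counted.

If a further pair of this class is in question, the gap in the gas phase stands for the gap in the conductor-like model of acetonitrile, give or take 1.5 kcal/mol in eight cases of ten; the barriers themselves move at least twice as far: 1.8 kcal/mol in the median against 0.5 kcal/mol; these numbers are on the change of medium alone, not on how true the continuum model is.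

Here the gap moves by 1.6 kcal/mol and so lies beyond the 1.5 kcal/mol that eight of ten keep; and the order stands: the lower barrier is the 2-furyl member's in the gas phase and in the conductor-like model of acetonitrile.

How often such an estimate holds was counted on some computed cases of the class; for further cases it may hold less often.

On the same geometries the more reliable ωB97M-V/def2-TZVP gives gas-phase barriers of 36.6 kcal/mol for the 2-methoxyphenyl member and 32.0 kcal/mol for the 2-furyl member.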